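Start with what is bonded to what: `CC(=O)N(C)c1cc[c:7](-[c:5]2[n:3][o:6][c:1](=O)[o:9]2)s1>>CC(=O)N(C)c1cc[c:7]([N:3]=[C:5]=[O:9])s1.O=[C:1]=[O:6]`. C7 is a carbon of the sulfur ring, bonded to the sulfur, and the other carbon on that sulfur carries an amide nitrogen with a methyl and an acetyl on it. Through C5, C7 holds a five-membered ring made of C5, N3, O6, C1 and O9. C5 has N3 and O9 as its ring neighbours. N3 is tied to O6, and C1 sits between O6 and O9 with a carbonyl oxygen of its own. As drawn, from left to right, this step is a loss of carbon dioxide from a dioxazolone to an isocyanate (the Lossen type).

Reading across the arrow, the sulfur ring changes partners: C7 starts out on C5 and ends up on N3. C7-N3 forms. C7-C5 breaks. N3-O6 breaks. C1-O9 breaks. C5-O9 rises to a double bond in the isocyanate, and O6-C1 rises to a double bond in the carbon dioxide that leaves.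

A chemist planning around this step wants the height of the barrier, and wants to know how much that height depends on the level. What does each level give for this one saddle point? How far does each barrier stand from the one at the level that gave the geometries? What does the reaction energy come to? The saddle point and the minima on both sides were optimised at B3LYP-D3(BJ)/def2-SVP, and every other level here is a single point on those geometries. Energies are given in electronic energy at B3LYP-D3(BJ)/def2-SVP in the gas phase and a barrier is counted from the reactant at its lowest located minimum, unless something else is named.

The calculation gives the step a 38.9 kcal/mol barrier at B3LYP-D3(BJ)/def2-SVP in the gas phase, in electronic energy, above the reactant at its lowest located minimum. Leaving out the dispersion term, the computed step has a 39.3 kcal/mol barrier at B3LYP/def2-SVP//B3LYP-D3(BJ)/def2-SVP in the gas phase, in electronic energy, above the reactant at its lowest located minimum. Keeping the dispersion term and changing the basis set, the step shows a 35.0 kcal/mol barrier at B3LYP-D3(BJ)/def2-TZVP//B3LYP-D3(BJ)/def2-SVP in the gas phase, in electronic energy, above the reactant at its lowest located minimum. On that basis set, a second functional gives a 43.5 kcal/mol barrier at PBE0-D3(BJ)/def2-TZVP//B3LYP-D3(BJ)/def2-SVP in the gas phase, in electronic energy, above the reactant at its lowest located minimum. A third functional there gives a 43.8 kcal/mol barrier at ωB97X-D/def2-TZVP//B3LYP-D3(BJ)/def2-SVP in the gas phase, in electronic energy, above the reactant at its lowest located minimum.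

Now the other end of the path, with the isocyanate and the carbon dioxide apart. In the same order of levels, the step has a reaction energy of -38.5 kcal/mol at B3LYP-D3(BJ)/def2-SVP in the gas phase, in electronic energy, between the separate, relaxed molecules of the two sides. Leaving out the dispersion term brings a reaction energy of -42.0 kcal/mol at B3LYP/def2-SVP//B3LYP-D3(BJ)/def2-SVP in the gas phase, in electronic energy, between the separate, relaxed molecules of the two sides. The change of basis set brings a reaction energy of -41.9 kcal/mol at B3LYP-D3(BJ)/def2-TZVP//B3LYP-D3(BJ)/def2-SVP in the gas phase, in electronic energy, between the separate, relaxed molecules of the two sides. The second functional brings a reaction energy of -33.8 kcal/mol at PBE0-D3(BJ)/def2-TZVP//B3LYP-D3(BJ)/def2-SVP in the gas phase, in electronic energy, between the separate, relaxed molecules of the two sides. The third brings a reaction energy of -39.6 kcal/mol at ωB97X-D/def2-TZVP//B3LYP-D3(BJ)/def2-SVP in the gas phase, in electronic energy, between the separate, relaxed molecules of the two sides.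

Back to the barrier, level by level, on the same geometries. What does the dispersion term do on its own? At B3LYP-D3(BJ)/def2-SVP, in electronic energy, the D3(BJ) dispersion term moves the barrier, counted from the reactant at its lowest located minimum, by 0.4 kcal/mol: the two values count as about the same. Turning to the basis set, with B3LYP-D3(BJ)/def2-SVP as the reference, B3LYP-D3(BJ)/def2-TZVP//B3LYP-D3(BJ)/def2-SVP gives a barrier, counted from the reactant at its lowest located minimum, that is 3.9 kcal/mol lower, in electronic energy in the gas phase. For the second functional, with B3LYP-D3(BJ)/def2-SVP as the reference, PBE0-D3(BJ)/def2-TZVP//B3LYP-D3(BJ)/def2-SVP gives a barrier, counted from the reactant at its lowest located minimum, that is 4.6 kcal/mol higher, in electronic energy in the gas phase. And for the third, with B3LYP-D3(BJ)/def2-SVP as the reference, ωB97X-D/def2-TZVP//B3LYP-D3(BJ)/def2-SVP gives a barrier, counted from the reactant at its lowest located minimum, that is 4.9 kcal/mol higher, in electronic energy in the gas phase.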